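On seeing `C/[CH:6]=[CH:2]/[CH:3]=[CH:5]/c1ccccc1.N#C[C:7]#[CH:8]>>C[C@@H:6]1[CH:2]=[CH:3][C@H:5](c2ccccc2)[CH:8]=[C:7]1C#N`, the forecaster thought of a single transition state in which C5-C8 and C6-C7 would both form. The step drawn here, read from left to right, is a Diels-Alder reaction with an alkyne as the dienophile. Partner A is `C/[CH:6]=[CH:2]/[CH:3]=[CH:5]/c1ccccc1`, which bears C2, C3, C5 and C6, and partner B is `[CH:8]#[C:7]C#N`, which bears C7 and C8.

The drawing settles the substituents: C5 carries the phenyl group, C6 carries the methyl group, C7 carries the cyano group and C8 carries only hydrogen. Read off the drawn product, a ring of six carbons runs through C6, C2, C3, C5, C8 and C7. C2-C3 rises to a double bond, while C6-C2 and C3-C5 drop to single bonds and C7-C8 drops from a triple to a double bond.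

The forecaster reasoned that the cyano group would pull density from the alkyne and leave C8 as the more electrophilic end. C7 was thought to be the less eager partner. The forecaster expected the phenyl group on C5 to delocalize positive character. It expected the methyl group on C6 to stabilize only weakly. The forecaster concluded that C5 should approach C8 first. It expected C5-C8 to be clearly shorter than C6-C7 at the transition state. For the barrier, the forecaster argued that the linear alkyne would have to bend and that partner A would have to adopt its s-cis arrangement. It expected both costs to enter the barrier, with the phenyl, methyl and cyano groups working the other way. The forecaster expected a central transition state, with bond formation roughly midway.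

The calculation takes up these questions one at a time, starting with the geometry. The optimised transition state has a C5-C8 distance of 2.07 Å at the transition state. The forecast of 2.20 Å for C5-C8 was 0.13 Å too long, which counts as a hit. The other new bond appears with a C6-C7 distance of 2.52 Å. The forecast of 2.45 Å for C6-C7 was 0.07 Å too short, which counts as a hit. As a yardstick, the path closes with a C6-C7 distance of 1.52 Å at the product end of the path and a C5-C8 distance of 1.50 Å.

How far have the bonds come? Bond orders are Wiberg bond orders in the IAO basis and charges are IAO charges, at B3LYP-D3(BJ)/def2-SVP. The transition state carries a bond order of 0.41 for C5-C8 at the transition state and a bond order of 0.21 for C6-C7. Within the four-carbon backbone, the computed structure has a bond order of 1.38 for C2-C3, a bond order of 1.53 for C6-C2 and a bond order of 1.39 for C3-C5. The link between the two alkyne carbons shows a bond order of 2.32 for C7-C8. In terms of progress, C5-C8 has made 40% of its change in bond order, and C6-C7 has made 21% of its change in bond order. The two forming bonds have made 31% of their change in bond order on average. The blind forecast that the transition state would be central does not hold: this is an early transition state. Between the partners, partner A has given up 0.18 e of charge at the transition state, and partner B has taken up 0.18 e of charge at the transition state.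

The energies remain. Unless something else is named, an energy here is an electronic energy at ωB97M-V/def2-TZVP on geometries from B3LYP-D3(BJ)/def2-SVP in the gas phase and a barrier is counted from the separated molecules. The step as a whole carries a -63.6 kcal/mol reaction energy in electronic energy between the separate, relaxed molecules of the two sides at ωB97M-V/def2-TZVP//B3LYP-D3(BJ)/def2-SVP in the gas phase. The transition state can be taken apart into its two distorted partners: the 16.2 kcal/mol of electronic energy to distort partner A, the 13.9 kcal/mol of electronic energy to distort partner B and the electronic interaction energy of -18.4 kcal/mol between them add up to the barrier of 11.7 kcal/mol in electronic energy above the separated molecules at B3LYP-D3(BJ)/def2-SVP in the gas phase. The electronic distortion energy of partner B at B3LYP-D3(BJ)/def2-SVP in the gas phase, 13.9 kcal/mol, is smaller than that of partner A, 16.2 kcal/mol. Over the whole climb, the calculation arrives at a barrier that comes to 17.2 kcal/mol in electronic energy above the separated molecules at ωB97M-V/def2-TZVP//B3LYP-D3(BJ)/def2-SVP in the gas phase. The blind forecast of 19.0 kcal/mol for the barrier in electronic energy above the separated molecules at ωB97M-V/def2-TZVP//B3LYP-D3(BJ)/def2-SVP in the gas phase was 1.8 kcal/mol too high, which counts as a hit.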